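`C=[C:5]1[O:9][C:4](=C)C[NH:8]1`

Let us start with the bonds. N8-C4 forms, C4-O9 breaks and N8-C5 breaks. We read them off the labelled starting material, `C=[C:5]1[O:9][C:4](=C)C[NH:8]1`. It is a ring of five atoms, and each of the two carbons bonded to the ring oxygen, C4 and C5, carries a methylene group outside the ring. N8 is bonded to C5 on one side and to a ring methylene carbon on the other, and that carbon is bonded to C4.

When N8 lets go of C5 and takes hold of C4, we get the three-membered ring `C=[C:4]1C[NH:8]1`, which keeps its methylene group on C4. What is left over is C5 with its own methylene group and O9, that is `C=[C:5]=[O:9]`, in which C5-O9 rises to a double bond. At the saddle point the reacting atoms N8, C4, O9 and C5 form a ring of four atoms.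

Now we need energies, and before that a convention: unless something else is named, an energy here is an electronic energy at B3LYP-D3(BJ)/def2-SVP in the gas phase, and a barrier is counted from the minimum at the reactant end of the path. The saddle point and the minima on both sides were optimised there, and each further level is a single point on those structures.

What is open, then? How high is the climb out of the five-membered ring? And by how much does that number move when we leave the level of the geometries?

We take the shifts before the barriers. For one of the two further levels, in electronic energy in the gas phase, the change from B3LYP-D3(BJ)/def2-SVP to M06-2X/def2-TZVP//B3LYP-D3(BJ)/def2-SVP raises the barrier, counted from the minimum at the reactant end of the path, by 1.6 kcal/mol. For the other, in electronic energy in the gas phase, the change from B3LYP-D3(BJ)/def2-SVP to ωB97M-V/def2-TZVP//B3LYP-D3(BJ)/def2-SVP moves the barrier, counted from the minimum at the reactant end of the path, by 0.4 kcal/mol, which counts as about the same.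

Then come the barriers themselves, in the same order of levels: with the saddle point and the minima on both sides kept as optimised at B3LYP-D3(BJ)/def2-SVP, the barrier in electronic energy above the minimum at the reactant end of the path in the gas phase comes to 81.6 kcal/mol at B3LYP-D3(BJ)/def2-SVP, 83.2 kcal/mol at M06-2X/def2-TZVP and 82.0 kcal/mol at ωB97M-V/def2-TZVP.

That leaves the reaction energies. At the geometry's own level the calculation finds a reaction energy of 46.1 kcal/mol in electronic energy between the minima at the two ends of the path at B3LYP-D3(BJ)/def2-SVP in the gas phase. Next to it we write a reaction energy of 42.8 kcal/mol in electronic energy between the minima at the two ends of the path at M06-2X/def2-TZVP//B3LYP-D3(BJ)/def2-SVP in the gas phase. The third entry on the board is a reaction energy of 44.0 kcal/mol in electronic energy between the minima at the two ends of the path at ωB97M-V/def2-TZVP//B3LYP-D3(BJ)/def2-SVP in the gas phase.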